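`C[C:9]([CH:1]=[CH2:3])=[CH2:5].CNC(=O)[CH:8]=[CH2:6]`

Six reacting atoms form the ring in which the bonds change: C3, C1, C9, C5, C6 and C8. Reading round it, C3, C1, C9 and C5 come from one molecule, C6 and C8 from the other. For the methyl member the whole reaction is `C[C:9]([CH:1]=[CH2:3])=[CH2:5].CNC(=O)[CH:8]=[CH2:6]>>CNC(=O)[C@H:8]1[CH2:3][CH:1]=[C:9](C)[CH2:5][CH2:6]1`. Two bonds form: C3-C8 and C5-C6. C1-C9 rises to a double bond, and C3-C1, C9-C5 and C8-C6 each drop to a single bond.

One thing differs between the two reactions, the group on C9. The methyl member starts from `[CH2:3]=[CH:1][C:9](=[CH2:5])C`, the fluoro member from `[CH2:3]=[CH:1][C:9](=[CH2:5])F`, and both meet the same partner, `[CH2:6]=[CH:8]C(=O)NC`. C9 takes on no new bond of its own. It does stand inside the ring, though, directly beside C5, one end of the forming C5-C6. The two ring bonds at C9 are both among those that change.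

Some things need settling before anything is said about this group. Does the exchange touch the barrier at all, and in which direction? Does anything at the transition state differ, and if so, at which atom? And where does the step end in each case?

The barrier needs settling at the start. For all that comes, energies are given in electronic energy at ωB97M-V/def2-TZVP//B3LYP-D3(BJ)/def2-SVP in the gas phase, unless something else is named, and a barrier is counted from the separated molecules. Each member's transition state is the endo one; the exo paths are not compared here. In the calculation, from the fluoro member to the methyl member the barrier in electronic energy above the separated molecules at ωB97M-V/def2-TZVP//B3LYP-D3(BJ)/def2-SVP in the gas phase goes down by 1.3 kcal/mol, from 19.1 kcal/mol to 17.8 kcal/mol.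

A pair of barriers does not yet describe a structure. What has to be looked at next is the transition state of each member, atom by atom. Two terms have to be pinned down for that: the charges are IAO charges and the bond orders are of Wiberg's kind, in the IAO basis, at B3LYP-D3(BJ)/def2-SVP. How far has the reaction got at each saddle point? As for the place on the path, the transition state is early in both members.

The change sits on C9, and the atom beside it that takes on a new bond is C5. The bond to ask about next is C5-C6, and the place to inspect is its end at C5. What charge does C5 carry in each member? The calculation finds that the charge on C5 at the transition state of the methyl member, -0.26 e, is more positive than that at the transition state of the fluoro member, -0.30 e.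

That is one atom. What of C3-C8, of C6, and of how evenly the two new bonds come along? The two members are about the same in the mean share of their change in bond order that the two forming bonds have made, the charge on C3, the charge on C8, the charge on C6 and the synchronicity, all at the transition state.

Where does each reaction end, once the ring is closed? The reaction energy in electronic energy between the separate, relaxed molecules of the two sides at ωB97M-V/def2-TZVP//B3LYP-D3(BJ)/def2-SVP in the gas phase for the fluoro member, -47.3 kcal/mol, and that for the methyl member, -47.1 kcal/mol, are about the same.

Back to the barriers: does their order hang on the method? The calculation adds that the barrier in electronic energy above the separated molecules at B3LYP-D3(BJ)/def2-SVP in the gas phase for the methyl member, 10.4 kcal/mol, is lower than that for the fluoro member, 12.2 kcal/mol.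

Does the charge on C5 go along with the barrier here?

In this pair the lower barrier in electronic energy above the separated molecules at ωB97M-V/def2-TZVP//B3LYP-D3(BJ)/def2-SVP in the gas phase goes with the less negative charge on C5 at the transition state.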